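What happens to the bonds when this dioxazolone gives up carbon dioxide?

Let us read the drawing slowly and take it atom by atom. Here is the reaction with its labels: `C[Si](C)(C)c1cc[c:6](-[c:3]2[n:8][o:2][c:1](=O)[o:5]2)cc1>>C[Si](C)(C)c1cc[c:6]([N:8]=[C:3]=[O:5])cc1.O=[C:1]=[O:2]`. As drawn, from left to right, this step is a loss of carbon dioxide from a dioxazolone to an isocyanate (the Lossen type). The reactant holds two rings: a benzene ring and a ring of five atoms. The benzene ring carries a trimethylsilyl group, and no bond to that group changes in the drawing. C6 is the benzene carbon that links the two rings. C3 is bonded to C6, N8 and O5. N8 has two neighbours, C3 and O2. O2 and O5 both sit on C1, which also bears the carbonyl oxygen.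

Now compare the two sides. On the right, C6 is bonded to N8, and the aryl group has moved from C3 to N8. C1 and O2 end up in carbon dioxide, along with the carbonyl oxygen on C1. N8, C3 and O5 make up the isocyanate group. Reading off the bonds, C6-N8 forms, while C6-C3, N8-O2 and C1-O5 break. C3-O5 rises to a double bond, and O2-C1 rises to a double bond.

Some things remain open, and we will take them as we walk along the path from the reactant end. We need two conventions for that walk. Unless something else is named, an energy here is an electronic energy at B3LYP-D3(BJ)/def2-SVP in the gas phase, and a barrier is counted from the minimum at the reactant end of the path. In addition, bond orders are Wiberg bond orders in the IAO basis.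

Now watch the ring bonds N8-O2 and C1-O5, with C6-N8 and C6-C3 beside them. In the calculation, at 26% of the stretch of the path in which the bonds change the electronic energy at B3LYP-D3(BJ)/def2-SVP in the gas phase is 39.4 kcal/mol above the minimum at the reactant end of the path, with C6-N8 at 2.23 Å (bond order 0.09), C6-C3 at 1.51 Å (0.91), N8-O2 at 1.81 Å (0.55), C1-O5 at 1.94 Å (0.37).

Where does the transition state lie? The transition state lies at 35% of the stretch of the path in which the bonds change. How high is it? The calculation gives a barrier of 42.1 kcal/mol in electronic energy above the minimum at the reactant end of the path at B3LYP-D3(BJ)/def2-SVP in the gas phase. Right beside it stands a barrier of 45.1 kcal/mol in electronic energy above the minimum at the reactant end of the path at ωB97M-V/def2-TZVP//B3LYP-D3(BJ)/def2-SVP in the gas phase. And how far have the bond changes come at that saddle point? Judged by how far the bond changes have come at the transition state, 45% on average (under 40% early, over 60% late), the transition state is central; the per cent of the stretch says where it lies on the way, which is another measure.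

Do the four drawn bonds change together or one after the other? Along the path N8-O2 changes before C6-N8, and along the path C6-C3 lags behind N8-O2. Likewise, along the path C6-N8 lags behind C1-O5, and along the path C6-C3 lags behind C1-O5. Along the path the bonds change in one stage.

Turn now to C6, the atom that changes partners, and to N8. Then, on the computed path, at 75% of the stretch of the path in which the bonds change the electronic energy at B3LYP-D3(BJ)/def2-SVP in the gas phase is 4.4 kcal/mol above the minimum at the reactant end of the path, with C6-N8 at 1.58 Å (bond order 0.78), C6-C3 at 1.79 Å (0.28), N8-O2 at 2.55 Å (0.00), C1-O5 at 2.46 Å (0.02).

The point at 75% of that stretch is not the path's end: its energy stands 50.0 kcal/mol above the minimum at the product end of the path. The step has a -45.6 kcal/mol reaction energy in electronic energy between the minima at the two ends of the path at B3LYP-D3(BJ)/def2-SVP in the gas phase.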